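`F[C:4]([CH:5]=[CH2:9])=[CH2:2].N#C/[CH:6]=[CH:8]/Cl`

Student: How high is the barrier of this cycloaddition, and how does the number depend on the level at which the energy is taken?

Tutor: Begin with the ring of atoms in which the bonds change. At the saddle point the reacting atoms C2, C4, C5, C9, C8 and C6 form a ring of six atoms, and its shape is endo. Four of these atoms come from the diene `[CH2:9]=[CH:5][C:4](=[CH2:2])F`, which carries fluorine on C4. The other two, C6 and C8, come from `N#C/[CH:6]=[CH:8]/Cl`, with the cyano group on C6 and chlorine on C8. The whole step is `F[C:4]([CH:5]=[CH2:9])=[CH2:2].N#C/[CH:6]=[CH:8]/Cl>>N#C[C@H:6]1[CH2:2][C:4](F)=[CH:5][CH2:9][C@@H:8]1Cl`.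

Read the bonds off the structures. C9-C8 forms and C2-C6 forms, and these two new bonds close the carbon ring of the product `N#C[C@H:6]1[CH2:2][C:4](F)=[CH:5][CH2:9][C@@H:8]1Cl`. C5-C4 rises to a double bond. C9-C5 drops to a single bond, C4-C2 drops to a single bond, and C8-C6 drops to a single bond as well.

The saddle point and the minima on both sides of it were optimised at B3LYP-D3(BJ)/def2-SVP; every other level is a single point on those geometries. What does each level give for the barrier? How does each differ from the value at the geometry's own level? One convention is needed before any number: energies are given in electronic energy at B3LYP-D3(BJ)/def2-SVP in the gas phase, unless something else is named, and a barrier is counted from the separated molecules.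

For the barriers, on the geometries optimised at B3LYP-D3(BJ)/def2-SVP, the saddle point's and those of the minima on both sides, the barrier in electronic energy above the separated molecules in the gas phase comes to 16.0 kcal/mol at B3LYP-D3(BJ)/def2-SVP, 25.9 kcal/mol at B3LYP/def2-SVP, 19.4 kcal/mol at B3LYP-D3(BJ)/def2-TZVP and 21.5 kcal/mol at M06-2X/def2-TZVP.

The reaction energies are a separate matter. The geometry's own level yields a reaction energy in electronic energy between the separate, relaxed molecules of the two sides at B3LYP-D3(BJ)/def2-SVP in the gas phase that comes to -47.0 kcal/mol. Next stands a reaction energy in electronic energy between the separate, relaxed molecules of the two sides at B3LYP/def2-SVP//B3LYP-D3(BJ)/def2-SVP in the gas phase that comes to -38.1 kcal/mol. With the other basis set there is a reaction energy in electronic energy between the separate, relaxed molecules of the two sides at B3LYP-D3(BJ)/def2-TZVP//B3LYP-D3(BJ)/def2-SVP in the gas phase that comes to -39.7 kcal/mol. The last level has a reaction energy in electronic energy between the separate, relaxed molecules of the two sides at M06-2X/def2-TZVP//B3LYP-D3(BJ)/def2-SVP in the gas phase that comes to -46.6 kcal/mol.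

Now the shifts of the barrier, in the same order of levels. As for the dispersion term, at B3LYP-D3(BJ)/def2-SVP, in electronic energy, the D3(BJ) dispersion term lowers the barrier, counted from the separated molecules, by 9.8 kcal/mol. In electronic energy in the gas phase, the change from B3LYP-D3(BJ)/def2-SVP to B3LYP-D3(BJ)/def2-TZVP//B3LYP-D3(BJ)/def2-SVP raises the barrier, counted from the separated molecules, by 3.4 kcal/mol. In electronic energy in the gas phase, the change from B3LYP-D3(BJ)/def2-SVP to M06-2X/def2-TZVP//B3LYP-D3(BJ)/def2-SVP raises the barrier, counted from the separated molecules, by 5.5 kcal/mol.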